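`CC[C:5]1=[CH:7][CH:4]=[CH:6]C1.FC(F)[CH:1]=[O:2]`

The ring in which the bonds change holds six atoms, C6, C4, C7, C5, O2 and C1, and the step is drawn as `CC[C:5]1=[CH:7][CH:4]=[CH:6]C1.FC(F)[CH:1]=[O:2]>>CC[C@@:5]12C[C@@H:6]([CH:4]=[CH:7]1)[C@@H:1](C(F)F)[O:2]2`. As drawn, from left to right, this step is a hetero-Diels-Alder reaction of a diene with a heterodienophile. In the drawing, C6-C1 forms and C5-O2 forms. C4-C7 rises to a double bond, C6-C4 drops to a single bond, C7-C5 drops to a single bond and C1-O2 drops to a single bond. C5 bears the ethyl group, C1 bears the difluoromethyl group, and the saddle point on this path is endo.

How high is the climb to that saddle point? One saddle point can carry several barrier values, all of them correct, so what does each choice of energy, level and medium make of it? And where does the step lead?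

Throughout, unless the sentence names something else, read every energy as electronic energy at ωB97M-V/def2-TZVP on geometries from B3LYP-D3(BJ)/def2-SVP in the gas phase and every barrier as measured from the separated molecules. The starting value for this step is a barrier of 9.6 kcal/mol at ωB97M-V/def2-TZVP//B3LYP-D3(BJ)/def2-SVP in the gas phase, in electronic energy, above the separated molecules.

The kinds of energy come next, one after another. With the vibrational ground state included, the same saddle point carries a barrier of 11.8 kcal/mol at ωB97M-V/def2-TZVP//B3LYP-D3(BJ)/def2-SVP in the gas phase, in electronic energy with zero-point energy, above the separated molecules. The enthalpy counterpart is a barrier of 10.9 kcal/mol at ωB97M-V/def2-TZVP//B3LYP-D3(BJ)/def2-SVP in the gas phase, in enthalpy, above the separated molecules. The calculation then places the saddle point at a barrier of 25.1 kcal/mol at ωB97M-V/def2-TZVP//B3LYP-D3(BJ)/def2-SVP in the gas phase, in free energy (harmonic, 1 atm), above the separated molecules. A separate treatment of the low modes brings a barrier of 25.6 kcal/mol at ωB97M-V/def2-TZVP//B3LYP-D3(BJ)/def2-SVP in the gas phase, in free energy (low modes after Grimme, 1 atm), above the separated molecules.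

For dissolved species, the standard state of a free energy is the reference concentration at which each species is counted, in place of the reference pressure used for a gas. With that reference, the harmonic treatment stands at a barrier of 23.2 kcal/mol at ωB97M-V/def2-TZVP//B3LYP-D3(BJ)/def2-SVP in the gas phase, in free energy (harmonic, 1 M), above the separated molecules. The low-mode treatment stands at a barrier of 23.7 kcal/mol at ωB97M-V/def2-TZVP//B3LYP-D3(BJ)/def2-SVP in the gas phase, in free energy (low modes after Grimme, 1 M), above the separated molecules.

The structures stay fixed while the method changes. Level after level on the same structures (the saddle point and the minima on both sides, from B3LYP-D3(BJ)/def2-SVP), the barrier in electronic energy above the separated molecules in the gas phase reads 5.6 kcal/mol at B3LYP-D3(BJ)/def2-SVP, 11.8 kcal/mol at B3LYP/6-31G(d), 4.5 kcal/mol at B3LYP-D3(BJ)/6-31G(d), 2.9 kcal/mol at PBE0-D3(BJ)/def2-SVP and 9.6 kcal/mol at ωB97M-V/def2-TZVP. Taken one at a time, in electronic energy in the gas phase, the change from B3LYP-D3(BJ)/def2-SVP to B3LYP/6-31G(d)//B3LYP-D3(BJ)/def2-SVP raises the barrier, counted from the separated molecules, by 6.2 kcal/mol. In the next comparison, in electronic energy in the gas phase, the change from B3LYP-D3(BJ)/def2-SVP to B3LYP-D3(BJ)/6-31G(d)//B3LYP-D3(BJ)/def2-SVP lowers the barrier, counted from the separated molecules, by 1.1 kcal/mol. A third comparison concerns the functional: in electronic energy in the gas phase, the change from B3LYP-D3(BJ)/def2-SVP to PBE0-D3(BJ)/def2-SVP//B3LYP-D3(BJ)/def2-SVP lowers the barrier, counted from the separated molecules, by 2.7 kcal/mol.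

Last comes the medium. At B3LYP-D3(BJ)/def2-SVP, in electronic energy, a conductor-like polarizable continuum model of acetonitrile in place of the gas phase moves the barrier, counted from the separated molecules, by 0.9 kcal/mol: the two values count as about the same. Alongside it, at B3LYP-D3(BJ)/def2-SVP, in electronic energy, the SMD (solvation model based on density) continuum model of acetonitrile in place of the gas phase moves the barrier, counted from the separated molecules, by 0.1 kcal/mol: the two values count as about the same. A second medium completes the comparison. At B3LYP-D3(BJ)/def2-SVP, in electronic energy, a conductor-like polarizable continuum model of toluene in place of the gas phase moves the barrier, counted from the separated molecules, by 0.4 kcal/mol: the two values count as about the same. Its companion treatment is this: at B3LYP-D3(BJ)/def2-SVP, in electronic energy, the SMD (solvation model based on density) continuum model of toluene in place of the gas phase moves the barrier, counted from the separated molecules, by 0.6 kcal/mol: the two values count as about the same.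

The step leads to the bicyclic product. The path shows a -11.2 kcal/mol reaction energy at B3LYP-D3(BJ)/def2-SVP in the gas phase, in electronic energy, between the minima at the two ends of the path. The path ends with a -15.9 kcal/mol reaction energy at ωB97M-V/def2-TZVP//B3LYP-D3(BJ)/def2-SVP in the gas phase, in electronic energy, between the minima at the two ends of the path.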